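Which bonds have to be made and broken in `[CH2:2]=[NH+:9][CH2-:6].COC(C[C:4]#[CH:7])OC>>COC(C[C:4]1=[CH:7][CH2:2][NH:9][CH2:6]1)OC`? As drawn, from left to right, this step is a 1,3-dipolar cycloaddition of an azomethine ylide to an alkyne.

Two bonds are new on the product side: C2-C7 and C6-C4. No bond is gone entirely. C2-N9 drops to a single bond, and the triple bond C7-C4 stands as a double bond in the product.

What are the two molecules on the left? The ylide is a chain of three atoms. C2, a methylene end, is double-bonded to N9, which bears one hydrogen and a formal positive charge. N9 is single-bonded to C6, a methylene end with a formal negative charge. In the alkyne, C7 is a terminal carbon with one hydrogen, and C4 carries a methylene group whose neighbouring carbon holds two methoxy groups.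

What stands on the right? The product is one molecule with a ring of five atoms, running C4, C7, C2, N9, C6 and back to C4. The formal charges on N9 and C6 are gone. The double bond C7-C4 lies inside the ring, and the side chain on C4 stands outside it.

By reaction energy is meant the difference between the separate, relaxed molecules of the two sides; the energies are electronic, in the gas phase; only the level of the energy changes: the geometries are those of B3LYP-D3(BJ)/def2-SVP. This step's reaction energy reads -77.5 kcal/mol at B3LYP/def2-SVP and -83.7 kcal/mol at B3LYP-D3(BJ)/def2-SVP: a shift of -6.2 kcal/mol. In this class, with 482 steps counted, the shift has a median of -7.4 kcal/mol, eight of ten from -9.2 kcal/mol to -6.0 kcal/mol; this step, one of those counted, lies inside that span. For a further step of this class, the estimate of the reaction energy at B3LYP-D3(BJ)/def2-SVP is the value at B3LYP/def2-SVP less 7.4 kcal/mol, with a margin of 1.8 kcal/mol, as far as that span reaches from the median; what the margin covers is the shift's spread among the counted steps, not the error of either level. Worked on this step, -77.5 kcal/mol less 7.4 kcal/mol makes -84.9 kcal/mol; the calculation at B3LYP-D3(BJ)/def2-SVP has -83.7 kcal/mol; the difference, 1.2 kcal/mol, is inside the margin.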